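The bonds to be made and broken, named by their atom labels, are read from the step as drawn: `FC(F)[C:5]#[N+:1][S-:8].CN(C)[C:2]#[N:9]>>CN(C)[c:2]1[s:8][n:1][c:5](C(F)F)[n:9]1`.

The step drawn here, read from left to right, is a 1,3-dipolar cycloaddition of a nitrile sulfide to a cyano group.

Which bonds are new on the product side? Two bonds form, C5-N9 and S8-C2. C5-N9 joins the nitrile carbon of the nitrile sulfide to the nitrogen of the cyano group. S8-C2 joins the terminal sulfur of the nitrile sulfide to the carbon of the cyano group.

Which bonds are gone? None of the drawn connections comes apart: each pair of atoms bonded on the reactant side is still bonded on the product side. C5-N1 and N9-C2 are drawn as triple bonds in the two reactants and as ring bonds in the product.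

What are the molecules on the two sides? The reactants are the nitrile sulfide `FC(F)C#[N+][S-]` and the cyano compound `CN(C)C#N`. The product is the single neutral molecule `CN(C)c1nc(C(F)F)ns1`, with a five-membered ring of one sulfur, two nitrogen and two carbon atoms.

What sits at the reacting atoms? The difluoromethyl group stands on C5, and the dimethylamino group stands on C2. In the nitrile sulfide, N1 bears the formal positive charge and S8 the formal negative charge.

Throughout this class two molecules become one; a single level serves throughout, B3LYP-D3(BJ)/def2-SVP in the gas phase, for geometries and harmonic frequencies too; a reaction energy here is the product side's energy less the reactant side's, taken between the separate, relaxed molecules of the two sides. This step's reaction energy: -68.1 kcal/mol in electronic energy, -64.3 kcal/mol with zero-point energy; the correction is +3.8 kcal/mol. The correction is a change in zero-point energy, the energy that every vibration keeps even at absolute zero: one molecule made from two has more vibrations than the two had together. For the 22,029 computed steps of whatever class in which two molecules become one, the largest with 28 non-hydrogen atoms, the correction has a median of +4.5 kcal/mol, and four in five lie between +3.4 kcal/mol and +5.6 kcal/mol; without a class to go by, the estimate is the electronic reaction energy plus 4.5 kcal/mol, give or take 1.1 kcal/mol. That count is mostly of cycloadditions, though, and a whole class of any kind can lie outside its margin. +3.7 kcal/mol is the median correction of 61 counted steps of this one class; four in five of them lie from +3.4 kcal/mol to +4.9 kcal/mol; this step's own correction lies inside that range. On a further step of the class the estimate of the reaction energy with zero-point energy is its electronic reaction energy plus 3.7 kcal/mol, give or take 1.2 kcal/mol, as far as that range reaches from the median; it is the correction's spread that the margin measures: how accurate the reaction energy is at this level is another matter. Worked on this step, the rule by the count of molecules gives -63.6 kcal/mol; computed: -64.3 kcal/mol; 0.7 kcal/mol apart, inside the count's margin of 1.1 kcal/mol. The class's rule, worked likewise: -68.1 kcal/mol plus 3.7 kcal/mol gives -64.4 kcal/mol, 0.1 kcal/mol from the computed -64.3 kcal/mol, inside the class's margin of 1.2 kcal/mol; of the two the class's rule lands nearer.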